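`CCCC(C)(C)[S@H+:9][SiH2-:8]`

Start with what is drawn, the way I would read it before planning anything. S9 carries a tertiary alkyl group, whose attached carbon bears two methyl groups and a propyl chain. S9 also holds H9 and is joined to Si8. It has a formal positive charge, while Si8, with its two hydrogens, has a formal negative charge. The reaction as drawn is `CCCC(C)(C)[S@H+:9][SiH2-:8]>>CCCC(C)(C)[S:9][SiH3:8]`. H9 has to cross from one atom to its neighbour: Si8-H9 forms, S9-H9 breaks, and both formal charges are gone on the right-hand side. The step drawn here, read from left to right, is a shift of a hydrogen from sulfur to silicon in the Lewis adduct of a silylene with a single thiol molecule, the second half of the insertion into the S-H bond, computed in the gas phase.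

Two things are open. How high is the barrier to this move? And what number does a chemist get when the kind of energy or the starting point of the count is changed?

The level is ωB97M-V/def2-TZVP//B3LYP-D3(BJ)/def2-SVP in the gas phase, the energies are given in electronic energy and a barrier is counted from the reactant at its lowest located minimum, unless something else is named. On that footing, the step faces a 22.3 kcal/mol barrier at ωB97M-V/def2-TZVP//B3LYP-D3(BJ)/def2-SVP in the gas phase, in electronic energy, above the reactant at its lowest located minimum.

Now take the same saddle point through the other kinds of energy, one at a time. The first stop is a 20.0 kcal/mol barrier at ωB97M-V/def2-TZVP//B3LYP-D3(BJ)/def2-SVP in the gas phase, in electronic energy with zero-point energy, above the reactant at its lowest located minimum. Enthalpy comes next, at a 19.8 kcal/mol barrier at ωB97M-V/def2-TZVP//B3LYP-D3(BJ)/def2-SVP in the gas phase, in enthalpy, above the reactant at its lowest located minimum. The free energy is the figure a synthetic chemist usually reaches for, and here it comes to a 19.9 kcal/mol barrier at ωB97M-V/def2-TZVP//B3LYP-D3(BJ)/def2-SVP in the gas phase, in free energy (harmonic, 1 atm), above the reactant at its lowest located minimum. Seen as a shift, going from electronic energy to free energy (harmonic, 1 atm) at B3LYP-D3(BJ)/def2-SVP in the gas phase lowers the barrier, counted from the reactant at its lowest located minimum, by 2.4 kcal/mol. A different treatment of the low modes gives a 20.0 kcal/mol barrier at ωB97M-V/def2-TZVP//B3LYP-D3(BJ)/def2-SVP in the gas phase, in free energy (low modes after Grimme, 1 atm), above the reactant at its lowest located minimum.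

That leaves the standard state. For a dissolved species, the standard state is a fixed reference concentration at which its free energy is quoted. With that reference, the calculation has a 19.9 kcal/mol barrier at ωB97M-V/def2-TZVP//B3LYP-D3(BJ)/def2-SVP in the gas phase, in free energy (harmonic, 1 M), above the reactant at its lowest located minimum. Its partner with the Grimme treatment is a 20.0 kcal/mol barrier at ωB97M-V/def2-TZVP//B3LYP-D3(BJ)/def2-SVP in the gas phase, in free energy (low modes after Grimme, 1 M), above the reactant at its lowest located minimum.

From where is the climb counted? Each barrier so far starts from the reactant at its lowest located minimum. The path has a minimum of its own at the reactant end, and counting from that point the step shows a 21.0 kcal/mol barrier at ωB97M-V/def2-TZVP//B3LYP-D3(BJ)/def2-SVP in the gas phase, in electronic energy, above the minimum at the reactant end of the path.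

Where does the step lead? At the other end stands `CCCC(C)(C)[S:9][SiH3:8]`, with the former H9 on Si8 and no formal charge on S9 or Si8. The step has a reaction energy of -44.1 kcal/mol at ωB97M-V/def2-TZVP//B3LYP-D3(BJ)/def2-SVP in the gas phase, in electronic energy, between the minima at the two ends of the path. The path also shows a reaction energy of -42.5 kcal/mol at B3LYP-D3(BJ)/def2-SVP in the gas phase, in electronic energy, between the minima at the two ends of the path.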